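`CC(C)(C)[N+:3](=[CH2:8])[O-:4].CC[C:1]#[CH:7]`

What is the barrier of this step, and what number does it take with each kind of energy and each starting point of the count?

The ring in which the bonds change has five atoms, C1, C7, O4, N3 and C8, and `CC(C)(C)[N+:3](=[CH2:8])[O-:4].CC[C:1]#[CH:7]>>CC[C:1]1=[CH:7][O:4][N:3](C(C)(C)C)[CH2:8]1` carries their labels. N3 bears the tert-butyl group and is joined to the methylene carbon C8 and to the oxygen O4. C1 bears the ethyl group, and C7 is the terminal alkyne carbon with its hydrogen. Two bonds form, C8-C1 and O4-C7, and these close the ring. C8-N3 drops to a single bond, and C1-C7 drops to a double bond. The step drawn here, read from left to right, is a 1,3-dipolar cycloaddition of a nitrone to an alkyne.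

Which number belongs to the bare saddle point, which terms move it, and from which zero is it measured? One convention comes first: unless the sentence names something else, read every energy as electronic energy at ωB97M-V/def2-TZVP on geometries from B3LYP-D3(BJ)/def2-SVP in the gas phase and every barrier as measured from the separated molecules. The answer begins with a 15.3 kcal/mol barrier above the separated molecules, in electronic energy at ωB97M-V/def2-TZVP//B3LYP-D3(BJ)/def2-SVP in the gas phase. The ladder of energies then goes up one kind at a time. Next comes a 16.5 kcal/mol barrier above the separated molecules, in electronic energy with zero-point energy at ωB97M-V/def2-TZVP//B3LYP-D3(BJ)/def2-SVP in the gas phase. Enthalpy stands on the following rung, with a 16.0 kcal/mol barrier above the separated molecules, in enthalpy at ωB97M-V/def2-TZVP//B3LYP-D3(BJ)/def2-SVP in the gas phase. Free energy comes after it, with a 28.7 kcal/mol barrier above the separated molecules, in free energy (harmonic, 1 atm) at ωB97M-V/def2-TZVP//B3LYP-D3(BJ)/def2-SVP in the gas phase. Going from electronic energy to free energy (harmonic, 1 atm) at B3LYP-D3(BJ)/def2-SVP in the gas phase raises the barrier, counted from the separated molecules, by 13.4 kcal/mol.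

Two choices remain within free energy: how the low modes are treated, and which standard state applies. The first choice leads to a 29.4 kcal/mol barrier above the separated molecules, in free energy (low modes after Grimme, 1 atm) at ωB97M-V/def2-TZVP//B3LYP-D3(BJ)/def2-SVP in the gas phase. The standard state of a free energy for a dissolved species is the reference concentration at which that species is taken. The second choice leads to a 26.8 kcal/mol barrier above the separated molecules, in free energy (harmonic, 1 M) at ωB97M-V/def2-TZVP//B3LYP-D3(BJ)/def2-SVP in the gas phase. With both choices made, the step has a 27.5 kcal/mol barrier above the separated molecules, in free energy (low modes after Grimme, 1 M) at ωB97M-V/def2-TZVP//B3LYP-D3(BJ)/def2-SVP in the gas phase.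

All of these values count from the separated molecules. From where else can the count start? The two partners also form a complex at the reactant end of the path, and that minimum is a starting point of its own. Counted from there, the step has a 20.7 kcal/mol barrier above the complex of the two partners, in electronic energy at ωB97M-V/def2-TZVP//B3LYP-D3(BJ)/def2-SVP in the gas phase. The free energy on the same footing gives a 24.2 kcal/mol barrier above the complex of the two partners, in free energy (harmonic, 1 M) at ωB97M-V/def2-TZVP//B3LYP-D3(BJ)/def2-SVP in the gas phase.

How far apart do the two starting points lie? Counted from the complex of the two partners the barrier in electronic energy at B3LYP-D3(BJ)/def2-SVP in the gas phase is 7.2 kcal/mol higher than counted from the separated molecules. Keep basis-set superposition in mind: with a double-zeta basis, partners that sit close use each other's basis functions, so the complex and the saddle point both come out a few kcal/mol too low relative to the separated molecules.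

Where does the step lead? The path has a reaction energy of -42.2 kcal/mol between the minima at the two ends of the path, in electronic energy at ωB97M-V/def2-TZVP//B3LYP-D3(BJ)/def2-SVP in the gas phase. It also has a reaction energy of -40.5 kcal/mol between the minima at the two ends of the path, in electronic energy at B3LYP-D3(BJ)/def2-SVP in the gas phase.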